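`C[Si-:1](C)[S@H+:7]C1(C2CC2)CC1`

Two methyl groups sit on Si1, which is drawn with a formal negative charge. S7 is drawn with a formal positive charge and carries H7 and a carbon substituent. That substituent is a cyclopropane ring with a cyclopropyl group on its attachment carbon. The step as drawn is `C[Si-:1](C)[S@H+:7]C1(C2CC2)CC1>>C[SiH:1](C)[S:7]C1(C2CC2)CC1`.

As drawn, from left to right, this step is a shift of a hydrogen from sulfur to silicon in the Lewis adduct of a silylene with a single thiol molecule, the second half of the insertion into the S-H bond, computed in the gas phase.

Comparing the two sides, Si1-H7 forms and S7-H7 breaks, and the product is drawn without formal charges. Si1 and S7 are joined by a single line on both sides. So what is open? How long are the two changing bonds at the transition state, how far has each come, what happens to the link between the heavy atoms, where does the charge go, and how high is the climb?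

The optimised transition state has lengths of 1.69 Å for Si1-H7 and 1.61 Å for S7-H7 at the transition state. For comparison, the end structures have S7-H7 at 1.35 Å at the reactant end of the path and Si1-H7 at 1.50 Å at the product end of the path.

Bond orders are Wiberg bond orders in the IAO basis and charges are IAO charges. How far has each bond come? Si1-H7 has covered 56% of the way to its product bond order at the transition state, and S7-H7 has covered 55% of the way to its product bond order. At the transition state, Si1-H7 and S7-H7 are about equally far along, with a synchronicity of 0.99 at the transition state. The transition state is central, and the path runs in one stage. The link between the two heavy atoms shows a bond order of 0.67 for Si1-S7 at the transition state.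

Where does the charge go as H7 moves from sulfur to silicon? The calculation places 0.28 e on Si1 at the reactant end of the path and 0.52 e on Si1 at the transition state. On the sulfur side, the same comparison gives 0.17 e on S7 at the reactant end of the path and -0.07 e on S7 at the transition state. The hydrogen itself carries 0.09 e on H7 at the reactant end of the path and 0.05 e on H7 at the transition state.

Now the climb. Here the level is B3LYP-D3(BJ)/def2-SVP in the gas phase, energies are told in free energy (harmonic, 1 M) and a barrier is measured from the minimum at the reactant end of the path, save where something else is named. The calculation gives a barrier of 7.1 kcal/mol above the minimum at the reactant end of the path, in free energy (harmonic, 1 M) at B3LYP-D3(BJ)/def2-SVP in the gas phase. The step ends with a -52.5 kcal/mol reaction energy between the minima at the two ends of the path, in free energy (harmonic, 1 M) at B3LYP-D3(BJ)/def2-SVP in the gas phase.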